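`C/[N:4]=[N+:5](\C)[N-:6]C(=O)C(F)(F)F.CC(C)[C:9]#[CH:2]>>CC(C)[C:9]1=[CH:2][N:4](C)[N:5](C)[N:6]1C(=O)C(F)(F)F`

`C/[N:4]=[N+:5](\C)[N-:6]C(=O)C(F)(F)F.c1cncc([C:9]#[CH:2])c1>>C[N:4]1[N:5](C)[N:6](C(=O)C(F)(F)F)[C:9](c2cccnc2)=[CH:2]1`

The two reactions drawn here belong to one class: read from left to right, each is a 1,3-dipolar cycloaddition of an azimine to an alkyne.

The single change between the two structures lies on the alkyne: C9 bears an isopropyl group in the isopropyl member and a 3-pyridyl ring in the 3-pyridyl member. The azimine is the same molecule in both reactions, an open chain of the three nitrogen atoms N4, N5 and N6. N4 carries a methyl group and is joined to N5 by a double bond. N5 carries a second methyl group and a formal positive charge. N6 carries a formal negative charge and a trifluoroacetyl group, bound through its carbonyl carbon. Each alkyne is terminal, with a hydrogen atom on C2. The isopropyl group is attached through its central carbon, which holds two methyl groups. The 3-pyridyl group is a six-membered ring with one nitrogen atom, attached through a ring carbon two bonds from that nitrogen. In both reactions two bonds form, N4-C2 and N6-C9, and no bond breaks. N4-N5 drops to a single bond, and C2-C9 passes from a triple to a double bond. The changed group thus sits directly on C9, an atom that gains a bond, and next to C2, the other alkyne carbon. Each product is a neutral five-membered ring of N4, N5, N6, C9 and C2, with every substituent retained on its original atom.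

Both members' barriers are counted from the separated molecules; which barrier is the lower is said only for gaps over 1.0 kcal/mol; all barriers here are electronic energies in the gas phase; each structure is the one optimised at B3LYP-D3(BJ)/def2-SVP, whatever the level of its energy. At B3LYP-D3(BJ)/def2-SVP, the isopropyl member has a barrier of 4.4 kcal/mol and the 3-pyridyl member one of 4.9 kcal/mol, a gap of 0.5 kcal/mol: too close to call. At ωB97M-V/def2-TZVP one finds a barrier of 11.3 kcal/mol for the isopropyl member and of 12.8 kcal/mol for the 3-pyridyl member, a gap of 1.5 kcal/mol with the isopropyl member as the lower. With the change of level the isopropyl member's barrier moves by +6.9 kcal/mol and the 3-pyridyl member's by +7.9 kcal/mol; the gap, the 3-pyridyl member's barrier less the isopropyl member's, goes from +0.5 kcal/mol to +1.5 kcal/mol: a move of 1.0 kcal/mol. Among 354 counted pairs that 297 reactions of the class form, the sizes of the moves have these medians: 6.0 kcal/mol for a barrier, 0.5 kcal/mol for a gap; for eight of ten gaps the move is 1.6 kcal/mol or less; of the 213 pairs with a called gap at B3LYP-D3(BJ)/def2-SVP the order is the same at ωB97M-V/def2-TZVP for 187, the other way round for 1 and too close to call for 25; this pair is among those counted. As for a further pair of this class, the gap at B3LYP-D3(BJ)/def2-SVP carries over to ωB97M-V/def2-TZVP as it is, within 1.6 kcal/mol in eight cases of ten; a barrier by itself moves by 6.0 kcal/mol in the median, at least twice as far as a gap (0.5 kcal/mol); what is counted is what the change of level does to a pair's gap, not the error of either level. This pair's gap moves by 1.0 kcal/mol, within the allowance of 1.6 kcal/mol; at B3LYP-D3(BJ)/def2-SVP the two are too close to call; at ωB97M-V/def2-TZVP the isopropyl member has the lower barrier.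

How often such an estimate holds was counted on some computed cases of the class; for further cases it may hold less often.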